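In the reactant `C=[C:2]([NH:9]C)[C@@:4](N)(O)[C:1]#N`, C4 is a stereocentre carrying an amino group, a hydroxyl group, the cyano group through its carbon C1, and the alkene carbon C2. Next to it, C2 bears a methylene end through its double bond and the nitrogen N9 of a methylamino group, and N9 also holds one hydrogen. The step as drawn is `C=[C:2]([NH:9]C)[C@@:4](N)(O)[C:1]#N>>C=[C:2]=[C:4](N)O.C[NH:9][C:1]#N`. Sorted by what happens to the bonds, this step stands with steps that start from one molecule, from two public data sets, recomputed alike, in which likewise a carbon-nitrogen bond forms, a carbon-carbon bond breaks, a carbon-nitrogen bond breaks and a carbon-carbon single bond becomes a double bond. Of a structure only the changing bonds, and which of them have an atom in common, decide on membership; 10 non-hydrogen atoms is the largest member's size. One molecule gives two. The reacting atoms lie along an open chain in the reactant, running from N9 through C2 and C4 to C1. The two ends of that chain are joined as N9-C1 forms, while C4-C1 breaks and N9-C2 breaks. C4-C2 rises to a double bond. At the saddle point the reacting atoms N9, C1, C4 and C2 form a ring of four atoms. The products are the allene `C=[C:2]=[C:4](N)O`, in which C2 holds two double bonds and C4 bears the amino and hydroxyl groups, and methylcyanamide `C[NH:9][C:1]#N`, in which N9 bears the cyano group beside its methyl group and hydrogen. Gas phase, electronic energies, barriers from the minimum at the reactant end of the path; the geometries come from B3LYP-D3(BJ)/def2-SVP. Between B3LYP/def2-SVP and B3LYP-D3(BJ)/def2-SVP this step's barrier moves by +0.1 kcal/mol: from 85.9 kcal/mol to 86.0 kcal/mol. For that change the class's median is -0.5 kcal/mol over 419 steps computed alike; eight of ten lie between -1.5 kcal/mol and +0.1 kcal/mol; this step lies at the upper edge of that span. In the median the class hardly moves, by -0.5 kcal/mol: what matters is the allowance; take the barrier at B3LYP/def2-SVP of a next step computed alike and add the median of its class; the barrier at B3LYP-D3(BJ)/def2-SVP should lie within 1.0 kcal/mol of that: it held in eight of ten or more of these steps. Left as it stands, this step's 85.9 kcal/mol at B3LYP/def2-SVP lies 0.1 kcal/mol from its barrier at B3LYP-D3(BJ)/def2-SVP; once the median is added the distance is 0.6 kcal/mol (the sum: 85.4 kcal/mol): within the allowance; here the barrier at B3LYP/def2-SVP taken as it is lies nearer than the sum. The 419 steps counted include this step.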